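`CC(C)(c1cccc(C(F)(F)F)c1)[CH:7]=[O+:4][BH3-:5]`

At the reactant end of the path, boron B5 carries three hydrogens, H5 among them, and is bonded to the oxygen O4. O4 is joined to C7 by a double bond, and as drawn it bears a positive formal charge while B5 bears a negative one. C7 carries one hydrogen and a quaternary carbon. That carbon holds two methyl groups and a six-membered ring, and the ring has a trifluoromethyl group in the meta position. The step as drawn is `CC(C)(c1cccc(C(F)(F)F)c1)[CH:7]=[O+:4][BH3-:5]>>CC(C)(c1cccc(C(F)(F)F)c1)[CH2:7][O:4][BH2:5]`.

The step drawn here, read from left to right, is a hydride shift from boron to carbon in the Lewis adduct of a borane and a carbonyl compound.

On the right-hand side the former H5 is bound to C7, which now carries two hydrogens, and B5 keeps the other two. O4 and B5 carry no formal charge there. Set against the left-hand side, H5-C7 forms and B5-H5 breaks: one new bond and one lost. C7-O4 drops to a single bond. B5-O4 is drawn as a single bond on both sides. The methyl groups, the ring and the trifluoromethyl group stand alike on both sides.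

The drawings end here, and from now on the numbers come from the calculation. What follows is electronic energy at B3LYP-D3(BJ)/def2-SVP in the gas phase wherever nothing else is named, with each barrier counted from the minimum at the reactant end of the path. Bond orders are Wiberg bond orders in the IAO basis and charges are IAO charges.

The first thing to place along the path is the saddle point. Where does the transition state lie? The transition state lies at 4% of the stretch of the path in which the bonds change. Along the path the bonds change in one stage.

At that place the atom to look at is H5, bound to B5 and facing C7. What are the lengths and bond orders of H5-C7 and B5-H5 there? At 4% of the stretch of the path in which the bonds change the electronic energy at B3LYP-D3(BJ)/def2-SVP in the gas phase is 15.0 kcal/mol above the minimum at the reactant end of the path, with H5-C7 at 2.09 Å (bond order 0.06), B5-H5 at 1.24 Å (0.88).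

Judged by its bonds, what kind of transition state is this? Judged by how far the bond changes have come, the transition state is early.

How high does the energy stand at this transition state? The calculation gives a barrier of 15.0 kcal/mol in electronic energy above the minimum at the reactant end of the path at B3LYP-D3(BJ)/def2-SVP in the gas phase. Beside it stands a barrier of 13.4 kcal/mol in electronic energy above the minimum at the reactant end of the path at ωB97M-V/def2-TZVP//B3LYP-D3(BJ)/def2-SVP in the gas phase.

H5 remains the atom to watch. What do H5-C7 and B5-H5 show at a point past the transition state? At 75% of the stretch of the path in which the bonds change the electronic energy at B3LYP-D3(BJ)/def2-SVP in the gas phase is 10.5 kcal/mol below the minimum at the reactant end of the path, with H5-C7 at 1.13 Å (bond order 0.80), B5-H5 at 1.77 Å (0.11).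

At 75% of that stretch the path is not yet at its end: the energy there lies 26.5 kcal/mol above the minimum at the product end of the path. The calculation finds a -37.0 kcal/mol reaction energy in electronic energy between the minima at the two ends of the path at B3LYP-D3(BJ)/def2-SVP in the gas phase.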